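`C=C[C:2]#[N+:7][O-:6].CC/[CH:8]=[CH:1]/C=O`

Five atoms make up the ring in which the bonds change: C2, N7 and O6 from one molecule, C8 and C1 from the other. The whole reaction is `C=C[C:2]#[N+:7][O-:6].CC/[CH:8]=[CH:1]/C=O>>C=C[C:2]1=[N:7][O:6][C@H:1](C=O)[C@H:8]1CC`. The molecule that supplies C2, N7 and O6 is the nitrile oxide `C=C[C:2]#[N+:7][O-:6]`. In it C2 is triply bonded to N7, N7 carries a formal positive charge, and O6, singly bonded to N7, carries a formal negative charge. C2 has one further substituent, a vinyl group. The partner is `CC/[CH:8]=[CH:1]/C=O`, an aldehyde of five carbons with a carbon-carbon double bond between C8 and C1, drawn as the (E) isomer. C1, the alpha carbon, carries one hydrogen and the formyl group. C8, the beta carbon, carries one hydrogen and an ethyl group.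

Two bonds form: C2-C8 forms between the nitrile oxide carbon and the carbon bearing the ethyl group, and O6-C1 forms between the oxygen and the carbon bearing the formyl group. In the same step C2-N7 drops to a double bond and C8-C1 drops to a single bond. The product is `C=C[C:2]1=[N:7][O:6][C@H:1](C=O)[C@H:8]1CC`, a neutral molecule, and the formal charges on N7 and O6 are gone. Its five-membered ring holds one oxygen, one nitrogen and three carbons. Going round the ring, C2 is double-bonded to N7, N7 is singly bonded to O6, O6 to C1, C1 to C8, and C8 back to C2. The vinyl group stays on C2, the ring carbon of the carbon-nitrogen double bond. The formyl group stays on C1, the ring carbon bonded to O6. The ethyl group stays on C8, the ring carbon between C1 and C2. C1 and C8 are both drawn as stereocentres, each with its one hydrogen.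

40 reactions that we have computed ourselves make up a card of this reaction's class: each, as drawn, a 1,3-dipolar cycloaddition of a nitrile oxide to an alkene, each with a path that joins its two ends; all of them pair a nitrile oxide with an (E)-1,2-disubstituted alkene, come from parent structures in which the group on the nitrile oxide's carbon and the (E) group on the beta carbon of the enal are varied, and have 9 to 11 non-hydrogen atoms in all. A barrier counts from the separated molecules; all energies are electronic, at ωB97M-V/def2-TZVP//B3LYP-D3(BJ)/def2-SVP in the gas phase. On the card the middle eight tenths of the barriers run from 8.7 kcal/mol to 16.8 kcal/mol, around a median of 11.9 kcal/mol. With each member left out in turn, the median of the others misses its barrier by 2.6 kcal/mol on the mean and comes within two kcal/mol for 45% of them. For this reaction the estimate, the median of the other members, is 11.8 kcal/mol. Computed for this reaction itself, the barrier is 14.2 kcal/mol. Against the card's middle eight tenths this barrier lies inside the span. The estimate is 2.4 kcal/mol too low; this miss is about as large as the card's mean error, 2.6 kcal/mol. At the saddle point, for C2-C8 eight of ten of the card's reactions have 2.07 Å to 2.26 Å, the card estimates 2.17 Å, and the calculation gives 2.12 Å; for O6-C1 eight of ten of the card's reactions have 2.21 Å to 2.47 Å, the card estimates 2.35 Å, and the calculation gives 2.41 Å. Judged by how far the bond changes have come, the transition state is early.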